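I start from what the forecaster saw: `CC[N@@H+:2](CC#CCCC(=O)[C@@](O)(c1ccccc1)[C@H]1CC=CCC1)[C@:6](Oc1ccccc1)(OC(C)(C)C)[O-:11].[c:3]1(cccc[nH:9]1)=[O:5]>>C([N:2](CC#CCCC([C@@](c1ccccc1)([C@@H]1CCC=CC1)O)=O)[C@:6](Oc1ccccc1)(OC(C)(C)C)[OH:11])C.[OH:5][c:3]1cccc[n:9]1`. The forecaster thought first of the alkoxide at O11. It judged O11 far more basic than anything else present.

In kind, the step is a proton relay through 2-pyridone which converts a zwitterionic tetrahedral adduct into the neutral form.

I read the drawing before anything else. C6 carries N2, O11, a phenoxy group and a tert-butoxy group. N2 carries H2, a formal positive charge, an ethyl group and the long chain with the alkyne. O11 carries the formal negative charge. In the pyridone, N9 carries H9 and C3 carries O5 as a carbonyl oxygen. Two bonds form, O11-H9 and H2-O5. Two bonds break, N2-H2 and N9-H9. In the products O11 bears the former H9, O5 bears the former H2, and N2 and O11 carry no formal charge. The chain looks the same on both sides. I commit to that reading and go on with the forecast.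

The forecaster expected H9 to go over to O11 with almost no resistance. The remaining hurdle should be H2 moving to O5. The forecaster pictured a transition state with H2 in flight. It reasoned that O5 would then be a good base. The forecaster argued that the electron-withdrawing orthoester carbon would weaken the ammonium. It concluded that this transfer would be exothermic and the transition state early. H2 should stay somewhat closer to N2 than to O5. The forecaster expected the zero-point loss of the stretching modes to lower the barrier. Some entropy cost for tightening the ring should offset this slightly.

Now I turn to the calculation.

The neural network potential OrbMol v2 produced both energies and geometries.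

Gas-phase free energy (1 atm, 298 K, low modes after Grimme) is meant, counted from the minimum on the reactant side, except where stated; at the reactant end the molecules form one complex.

How high is the saddle point? The calculation puts it at a barrier of 5.9 kcal/mol. The blind guess of 3.0 kcal/mol for the barrier turned out 2.9 kcal/mol too low. Next comes a 3.6 kcal/mol reaction energy, between the path's two minima, where the products lie together as one complex. At this level the relay as a whole is uphill, which does not bear out the guess of an exothermic transfer. A single starting conformer underlies the barrier.

I go to the atoms. GFN2-xTB supplied the Wiberg bond orders.

What about H9? The saddle point has N9-H9 measuring 1.23 Å at the saddle and O11-H9 measuring 1.28 Å at the transition state. I write down an N9-H9 bond order of 0.49 and an O11-H9 bond order of 0.38. For the two carbon-oxygen bonds I note a C6-O11 bond order of 1.11 and an O5-C3 bond order of 1.23.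

Now H2. The bond to N2 gives N2-H2 of length 1.05 Å at the path's start and N2-H2 measuring 1.58 Å in the transition structure. The guess of 1.20 Å for N2-H2 came out 0.38 Å too short. I add an N2-H2 bond order of 0.16.

One bond remains, the one at O5. Here I have an H2-O5 bond order of 0.69. The optimised structures have H2-O5 of length 1.04 Å at the saddle and H2-O5 measuring 0.99 Å at the product end. The blind guess of 1.33 Å for H2-O5 at the saddle point came out 0.29 Å too long. The guess that H9 would go over easily, ahead of H2, did not hold: at the saddle H9 is still in flight and H2 is mostly on O5. The potential aims to copy ωB97M-V/def2-TZVPD. To agree with DFT on steps of this kind, the energy of the saddle point was lowered by three tenths of a kcal/mol.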